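`N#C[C@@H:7]1[CH:3]=[C:1](C(F)(F)F)[O:5]1>>N#C/[CH:7]=[CH:3]/[C:1](C(F)(F)F)=[O:5]`

`FC(F)(F)[C:1]1=[CH:3][C@@H:7](F)[O:5]1>>FC(F)(F)[C:1](/[CH:3]=[CH:7]/F)=[O:5]`

The two reactions drawn here belong to one class: read from left to right, each is a four-electron ring opening of a 2H-oxete.

The single change between the two structures is the group on C7: the cyano member carries a cyano group there, the fluoro member a fluorine atom. In all else the two reactants are drawn alike. Each is a four-membered ring of O5, C1, C3 and C7, in which O5 is joined to C1 and to C7, and C1 is joined to C3 by a double bond. C1 bears a trifluoromethyl group, and C7 bears one hydrogen beside the varied group. The same bonds change in both members. O5-C7 breaks, and the ring opens. O5-C1 rises to a double bond, C3-C7 rises to a double bond, and C1-C3 drops to a single bond. The varied group stands directly on a reacting atom: C7 is the ring atom that parts from O5 and ends up doubly bonded to C3. The products are open-chain ketones. C1 is now the carbonyl carbon, flanked by the trifluoromethyl group and C3, and at C7 the varied group is drawn trans to C1.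

The numbers compared are electronic energies at B3LYP-D3(BJ)/def2-SVP; a barrier means, for both members, the height above the reactant at its lowest located minimum; one set of geometries, from the gas phase, serves both media; no lower barrier is named where the two lie within 1.0 kcal/mol.

In the gas phase one finds a barrier of 21.9 kcal/mol for the cyano member and of 17.7 kcal/mol for the fluoro member; the fluoro member's is the lower by 4.2 kcal/mol.

In a conductor-like polarizable continuum model of toluene, the cyano member has a barrier of 22.1 kcal/mol and the fluoro member one of 17.3 kcal/mol; the fluoro member's is the lower by 4.8 kcal/mol.

From the gas phase to the conductor-like model of toluene the cyano member's barrier moves by +0.2 kcal/mol and the fluoro member's by -0.4 kcal/mol: the gap (the fluoro member's barrier less the cyano member's) goes from -4.2 kcal/mol to -4.8 kcal/mol and so moves by 0.6 kcal/mol.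

Over 368 counted pairs, made of 264 reactions of this class, barriers move by 1.0 kcal/mol in the median, gaps by 0.2 kcal/mol, each taken without its sign; in eight of ten pairs the gap moves by 0.5 kcal/mol at most; of the 296 pairs whose gap is called in the gas phase, the order is kept in the conductor-like model of toluene by 289, turned round by none and too close to call for 7; the count holds this pair too.

When a further pair of the class is taken up, the gap in the conductor-like model of toluene is usually found within 0.5 kcal/mol of the gap in the gas phase; the barriers themselves move at least twice as far: 1.0 kcal/mol in the median against 0.2 kcal/mol; none of these numbers says how accurate the continuum model is.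

The gap of this pair moves by 0.6 kcal/mol, which lies beyond the 0.5 kcal/mol of eight in ten; and the order stands: the lower barrier is the fluoro member's in the gas phase and in the conductor-like model of toluene.

How often such an estimate holds was counted on some computed cases of the class; for further cases it may hold less often.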